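`COC(=O)[C:8](C#N)=[N+:1]=[N-:4].C[CH:2]=[CH2:3]`

Which bonds appear and which ones give way when this diazo compound meets propene?

Start with the drawing and with what sits on the reacting atoms: C8 of the diazo compound bears an ester group and a cyano group, C2 of propene bears a methyl group, and C3 is a methylene end: `COC(=O)[C:8](C#N)=[N+:1]=[N-:4].C[CH:2]=[CH2:3]>>COC(=O)[C@@:8]1(C#N)[N:1]=[N:4][C@@H:2](C)[CH2:3]1`.

As drawn, from left to right, this step is a 1,3-dipolar cycloaddition of a diazo compound to an alkene.

Take the left side molecule by molecule. The diazo compound has a chain of C8, N1 and N4, with a double bond from C8 to N1 and another from N1 to N4; N1 has a formal positive charge and N4 a formal negative charge. Propene brings its double bond between C2 and C3.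

The right side is one molecule with no formal charges: a five-membered ring of C8, N1, N4, C2 and C3, with a double bond between N1 and N4. Two bonds are new. C8-C3 forms between the substituted carbon of the diazo compound and the methylene end of propene, and N4-C2 forms between the terminal nitrogen and the methyl-bearing carbon. C8-N1 drops to a single bond, and C3-C2 drops to a single bond. C8 and C2 are stereocentres in the ring, each drawn with a defined configuration, and C3 stands between them.

The two levels differ in how the energy is computed, not in the structures: the geometries are those of B3LYP-D3(BJ)/def2-SVP; all energies are electronic energies in the gas phase; each reaction energy is taken between the separate, relaxed molecules of the two sides.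

This step's reaction energy reads -26.0 kcal/mol at B3LYP-D3(BJ)/def2-SVP and -21.5 kcal/mol at B3LYP-D3(BJ)/def2-TZVP: a shift of +4.5 kcal/mol.

Over 719 counted steps of this class, the median shift is +4.7 kcal/mol, with eight of ten between +3.8 kcal/mol and +6.3 kcal/mol; among those counted, this step lies inside that span.

For a further step of this class, the estimate of the reaction energy at B3LYP-D3(BJ)/def2-TZVP is the value at B3LYP-D3(BJ)/def2-SVP plus 4.7 kcal/mol, allowing 1.6 kcal/mol, as far as that span reaches from the median; the margin is on the shift between the two levels alone, not on how accurate either level is.

On this step: -26.0 kcal/mol plus 4.7 kcal/mol gives -21.3 kcal/mol; the calculation at B3LYP-D3(BJ)/def2-TZVP has -21.5 kcal/mol; the difference, 0.2 kcal/mol, is inside the margin. For steps of this kind the more reliable ωB97M-V/def2-TZVP puts the reaction energy about 11 kcal/mol lower than B3LYP-D3(BJ)/def2-TZVP does, which would make it about -32 kcal/mol for this step.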